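`C/[CH:8]=[C:5](/N)[CH:1]=O`

The bonds to be made and broken, C8-H1 and C1-H1, belong to this reaction: `C/[CH:8]=[C:5](/N)[CH:1]=O>>C[CH2:8][C:5](N)=[C:1]=O`. In this step a carbon-hydrogen bond forms, a carbon-hydrogen bond breaks, a carbon-carbon single bond becomes a double bond and a carbon-carbon double bond becomes a single bond; the steps of its class, steps that start from one molecule, taken from a public data set and computed anew, all share this pattern of bonds between the same elements. In the steps of one class the same bonds change and the same ones share an atom; the members have at most 8 non-hydrogen atoms. The reactant is an unsaturated aldehyde with a chain of four carbons. C1 is the aldehyde carbon: it carries the oxygen and its one hydrogen, H1, and a single bond joins it to C5. C5 carries an amino group and stands in a double bond to C8. C8, the other end of that double bond, carries a methyl group and one hydrogen. C1 and C8 share no bond, and both are attached to C5, so H1 has to pass across C5 from one to the other. C8-H1 forms and C1-H1 breaks in the same step. Along the carbon chain, C5-C1 rises to a double bond and C5-C8 drops to a single bond. At the saddle point the reacting atoms H1, C1, C5 and C8 form a ring of four atoms. The product is a ketene, with the new double bond between C5 and C1: C1 now bears no hydrogen, and C8 is the methylene carbon of an ethyl group on C5, bearing the former H1. Counted from the minimum at the reactant end of the path: electronic energies, gas phase, geometries from B3LYP-D3(BJ)/def2-SVP throughout. 72.3 kcal/mol at M06-2X/def2-TZVP, 70.5 kcal/mol at ωB97M-V/def2-TZVP: this step's barrier moves by -1.8 kcal/mol between the two. Among the 194 steps of its class computed alike the median move is -1.3 kcal/mol; between -1.9 kcal/mol and -0.7 kcal/mol lie eight of ten: this step lies inside that span. The barrier at ωB97M-V/def2-TZVP of a next step computed alike is estimated by its barrier at M06-2X/def2-TZVP with the class's median added, give or take 0.6 kcal/mol: it held in eight of ten or more of these steps. If nothing is added, this step's barrier at M06-2X/def2-TZVP is 1.8 kcal/mol off the one at ωB97M-V/def2-TZVP; adding the median gives 71.0 kcal/mol and leaves 0.5 kcal/mol: within the allowance. The 194 steps counted include this step.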